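`COc1ccc([C:3]2=[CH:8][CH2:5][C:9](=[O:4])[CH2:7]2)cc1>>COc1ccc([C:3]([CH:8]=[CH2:5])=[CH2:7])cc1.[C-:9]#[O+:4]`

`Cl[C:3]1=[CH:8][CH2:5][C:9](=[O:4])[CH2:7]1>>[O+:4]#[C-:9].Cl[C:3]([CH:8]=[CH2:5])=[CH2:7]`

The pair shown is made of two reactions of a single class: from left to right as drawn, a cheletropic loss of carbon monoxide from a cyclic ketone to a diene each time.

The single change between the two structures is the group on C3: the 4-methoxyphenyl member carries the 4-methoxyphenyl group there, the chloro member a chlorine atom. On the left-hand side of each reaction stands one molecule, a ketone with a five-membered ring. That ring runs C3, C8, C5, C9, C7, with O4 on C9 and the ring double bond between C3 and C8. On the right-hand side stand two molecules: an open-chain diene with the chain C7, C3, C8, C5, and carbon monoxide, made of C9 and O4. The same bonds change in both members. C5-C9 and C7-C9 break. C5-C8 rises to a double bond, and so does C3-C7. C8-C3 drops to a single bond. C9-O4 rises to a triple bond. The right-hand side holds no bond between atoms that are unbonded on the left-hand side. On the left-hand side the changed group sits on C3, an atom of both C8-C3 and C3-C7, and next to C7, an atom of a breaking bond. On the right-hand side it sits on C3 as well, an inner carbon of the diene.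

Reaction energies are ranked with their signs, the more negative being the lower, and not ranked at 1.0 kcal/mol or less apart; structures are not part of the comparison: reactants and products are the gas-phase ones in both media; one definition serves both members: right-hand side less left-hand side, taken between the separate, relaxed molecules of the two sides; the reaction energies compared are electronic ones, from the single level B3LYP-D3(BJ)/def2-SVP.

Taken in the gas phase, the reaction energy is 32.5 kcal/mol in the 4-methoxyphenyl member's case and 28.3 kcal/mol in the chloro member's; the chloro member's reaction energy is the lower of the two, by 4.2 kcal/mol.

For the reaction energy in a conductor-like polarizable continuum model of toluene the calculation returns 34.0 kcal/mol for the 4-methoxyphenyl member and 29.4 kcal/mol for the chloro member; the chloro member's reaction energy is the lower of the two, by 4.6 kcal/mol.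

Subtracting the 4-methoxyphenyl member's reaction energy from the chloro member's gives the energy of a formal exchange: the chloro member's reaction forwards, the 4-methoxyphenyl member's backwards.

Between the gas phase and the conductor-like model of toluene the shifts in reaction energy are +1.5 kcal/mol for the 4-methoxyphenyl member, +1.1 kcal/mol for the chloro member; the difference between the two changes by 0.4 kcal/mol, from -4.2 kcal/mol to -4.6 kcal/mol.

In this class, where 320 pairs of 264 reactions are counted, the median sizes are 1.3 kcal/mol for the shift of a reaction energy and 0.2 kcal/mol for the change of a difference; in eight pairs out of ten the change stays at 0.4 kcal/mol or less; ranking is possible in the gas phase for 192 pairs: in the conductor-like model of toluene the ranking comes out the same in 178, opposite in none, too close to call in 14; that count includes this pair.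

In the case of one more pair from this class, no correction is applied: the difference in the gas phase is taken over in the conductor-like model of toluene, and eight times out of ten that misses by 0.4 kcal/mol or less; of the 192 ranked pairs the ranking survives in 178; the 0.2 kcal/mol of a difference compares with 1.3 kcal/mol for a reaction energy on its own: at least double; agreement between the two settings is counted; the accuracy of the continuum model is a separate matter.

The rule, applied to this pair, misses by 0.4 kcal/mol, within the 0.4 kcal/mol allowed; and the chloro member keeps the lower reaction energy from the gas phase to the conductor-like model of toluene.

How often such an estimate holds was counted on some computed cases of the class; for further cases it may hold less often.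

The gas-phase reaction energies are better taken from ωB97M-V/def2-TZVP, which on the same geometries gives +26.7 kcal/mol for the 4-methoxyphenyl member and +24.0 kcal/mol for the chloro member.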